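Student: What does the transition state look like when `C/C(N)=C(\C)C(C)O` gives up molecular hydrogen, and how high is the barrier?

Tutor: Let us begin as somebody who has only the drawings. The forecaster thought at once of a hydrogen molecule leaving from two neighbouring atoms in one act. The forecaster pictured carbon, oxygen and the two hydrogens drawn into a tight arrangement of four centres. It reasoned that the overlap in such an arrangement would be poor, and that the barrier should therefore be very large. The forecaster argued that the amino group, across the double bond, would stabilise the growing ketone. It reasoned that this help should already be felt at the transition state, so that the barrier would be somewhat below that of a plain alcohol. On the look of the saddle point, the forecaster assumed that the hydrogen molecule would have to be nearly made before the system could descend. It concluded that the transition state should be late. The forecaster expected a short distance between the two hydrogens, and it expected the bond from oxygen to hydrogen to be well stretched.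

Now the structures themselves. The labelled reaction is `C/C(N)=C(\C)[CH:5](C)[OH:9]>>C/C(N)=C(\C)[C:5](C)=[O:9].[H][H]`. C5 is the carbinol carbon; it carries a methyl group, the hydrogen H5, the oxygen O9 and the alkene carbon of the enamine part. O9 carries H9. Two bonds break, C5-H5 and O9-H9, and one bond forms, H9-H5. C5-O9 rises to a double bond, which leaves the ketone `C[C:5](=[O:9])/C(C)=C(/C)N` beside `[H][H]`. At the transition state the reacting atoms C5, O9, H9 and H5 form a ring of four atoms.

How close have the two hydrogens come? The optimised saddle point has H9-H5 at 1.23 Å at the transition state, against H9-H5 at 0.76 Å at the product end of the path. The blind forecast of 0.95 Å for H9-H5 at the transition state was 0.28 Å too short.

Next, the bond from oxygen. It starts with O9-H9 at 0.97 Å at the reactant end of the path, and the saddle point shows O9-H9 at 1.12 Å at the transition state. For this length, the forecast of 1.30 Å for O9-H9 was 0.18 Å too long.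

The third bond to look at is the one from carbon. The calculation has C5-H5 at 1.11 Å at the reactant end of the path and then C5-H5 at 1.97 Å at the transition state.

Lengths of different bonds are awkward to set side by side, and bond orders serve for that. A word on what they mean here: charges are IAO charges and bond orders are Wiberg bond orders in the IAO basis, at B3LYP-D3(BJ)/def2-SVP. By that measure, C5-H5 has covered 78% of the way to its product bond order at the transition state. For the bond from oxygen, O9-H9 has covered 45% of the way to its product bond order, and for the new bond, H9-H5 has covered 31% of the way to its product bond order. The charges show what kind of hydrogen H5 is on its way. It bears 0.10 e on H5 at the reactant end of the path and -0.43 e on H5 at the transition state. Its carbon bears 0.10 e on C5 at the reactant end of the path and 0.35 e on C5 at the transition state. Averaged over the bonds, the three forming and breaking bonds have made 51% of their change in bond order on average. As to where the saddle point lies, the blind forecast that the transition state would be late does not hold: the saddle point is central.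

The motion across the top is a matter of the hydrogens: the structure has a single imaginary frequency of 2062i cm-1, and of the stretching of the three forming and breaking bonds in the imaginary mode, H9-H5 makes up 62%.

Only the height remains. The convention comes before the number: unless something else is named, an energy here is an electronic energy at M06-2X/def2-TZVP on geometries from B3LYP-D3(BJ)/def2-SVP in the gas phase, and a barrier is counted from the minimum at the reactant end of the path. The climb from the alcohol comes out as a 78.3 kcal/mol barrier in electronic energy above the minimum at the reactant end of the path at M06-2X/def2-TZVP//B3LYP-D3(BJ)/def2-SVP in the gas phase. On that height, the blind forecast of 78.0 kcal/mol for the barrier in electronic energy above the minimum at the reactant end of the path at M06-2X/def2-TZVP//B3LYP-D3(BJ)/def2-SVP in the gas phase was 0.3 kcal/mol too low, which counts as a hit.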